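Bonds to account for, read off `CC(C)/[CH:3]=[S+:6]/[O-:5].C[C:1](C)=[CH:7]CC#N>>CC(C)[C@@H:3]1[S:6][O:5][C:1](C)(C)[C@H:7]1CC#N`: C3-C7 forms, O5-C1 forms, C3-S6 drops to a single bond, and C7-C1 drops to a single bond. S6-O5 is drawn as a single line on both sides of the arrow. That makes two new bonds between the partners, and no pair of atoms comes apart.

The sulfine `CC(C)/[CH:3]=[S+:6]/[O-:5]` brings three atoms in a row, C3, S6 and O5, with a formal plus on S6 and a formal minus on O5. C3 carries an isopropyl group and one hydrogen. The alkene `C[C:1](C)=[CH:7]CC#N` brings the two carbons of its double bond. C1 carries two methyl groups and no hydrogen. C7 carries one hydrogen and a methylene group, and that methylene holds the cyano group, so the cyano group sits one carbon away from C7.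

As drawn, from left to right, this step is a 1,3-dipolar cycloaddition of a sulfine (a thiocarbonyl oxide) to an alkene.

Now walk around the product `CC(C)[C@@H:3]1[S:6][O:5][C:1](C)(C)[C@H:7]1CC#N`: C3, S6, O5, C1, C7 and back to C3. That is a ring of five atoms as drawn, with one sulfur, one oxygen and three carbons, and the formal charges are gone. S6 and O5 are ring neighbours. S6 has C3 as its other neighbour, and O5 has C1.

Note the pairing of the ends. The carbon end of the sulfine goes to C7, the alkene carbon with the hydrogen. The oxygen end goes to C1, the alkene carbon with the two methyl groups. So O5 ends up on a ring carbon with two methyl groups and no hydrogen.

C3 keeps its isopropyl group and its hydrogen, and C7 keeps its hydrogen and the methylene with the cyano group. The isopropyl group and the cyano-bearing methylene therefore stand on neighbouring ring carbons, C3 and C7. Both of these carbons are drawn as stereocentres with a defined configuration. C1, with its two methyl groups, is not a stereocentre.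

At the saddle point the reacting atoms form a ring of five atoms, and the shape there is exo. How far have C3-C7 and O5-C1 come at that point, and where does this step stand among its class?

Counted from the complex of the two partners, the energies are electronic, at B3LYP-D3(BJ)/def2-SVP in the gas phase; how far a bond has come is measured by the share made of its change in Wiberg bond order from end to end of the path. 18.3 kcal/mol up to the saddle point, -32.3 kcal/mol from end to end of the path. At the saddle point C3-C7 measures 2.22 Å (bond order 0.37) and O5-C1 measures 2.30 Å (bond order 0.24). There the two forming bonds have come 32% of their way on the mean; in its class, 299 steps computed alike, the median is 37% and eight of ten lie between 33% and 39%: this step lies at the lower edge of that span, within a point of its end. Of these steps the half with a reaction energy of -30.6 kcal/mol or under has its saddle points at a median of 36%, the other half at 38%: in this class the bonds have come less far at the saddle points of the more downhill steps; this step is of the more downhill half. Taken class by class, 87 classes computed alike: the classes' saddle points lie at a median of 27% in the third with the most downhill median reaction energies (-107.9 kcal/mol to -31.5 kcal/mol), 39% in the middle third, 51% in the third at the uphill end (-9.5 kcal/mol to +39.7 kcal/mol); this step's class, at -30.6 kcal/mol, belongs to the middle third; for related steps textbooks know this direction, the more downhill the earlier the saddle point, as the Hammond postulate. A next step of this step's class has 4 points to allow for around the class's median: eight of ten or more of its steps keep within that; less far the more downhill that next step is. A basis as small as def2-SVP describes oxidised sulfur poorly. With the geometries unchanged, a better level, ωB97M-V/def2-TZVP, gives this step a barrier of 24.4 kcal/mol and a reaction energy of -29.1 kcal/mol. At ωB97M-V/def2-TZVP the median reaction energy for this step's class would be about -27 kcal/mol in place of -30.6 kcal/mol.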